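Look first at the rings of `c1(ccc(-c2sccc2)cc1)[CH2:4][N:5]([C:3]([N:1](C)[CH3:7])=[O:2])[CH2:6]c1ccc(cc1)C(=O)Nc1c(N)cccc1`, compound P: a thiophene ring is bonded directly to a benzene ring, and another benzene ring carries an amide that leads to a further benzene ring with an amino group beside the amide nitrogen. C4 links the thiophene-bearing ring to N5, and C6 links the amide-bearing ring to N5. Then take `C12([C@@H]3[C@H](CCN3C(=O)[C@@H](NC(=O)OC(C)(C)C)C(C)C)[N:13](C2=O)[C:9]([N:12]([CH2:11]C)[CH2:8]C)=[O:10])CCC1`, compound Q, where a pyrrolidine ring is fused to a lactam ring along a shared carbon-carbon bond, and a cyclobutane ring joins the lactam ring through a spiro carbon. The pyrrolidine nitrogen carries an acyl chain with an isopropyl group and a tert-butyl carbamate. Your question was this: which of the two has the higher barrier? The neural network potential OrbMol v2 supplied the energies and coordinates. At the moving part, both drawings share a carbonyl carbon bonded to a nitrogen that bears a pair of carbon arms: C3-N5 with C4 and C6 in one, C9-N12 with C8 and C11 in the other. Each shows a turn about the carbon-nitrogen bond of a urea. What differs there is the arms and the partner nitrogen: N5 holds benzyl arms and N12 holds ethyl arms, while N1 holds a pair of methyl groups and N13 sits in the lactam ring, bonded to its carbonyl carbon. These molecules differ in more than the groups beside the axis. Now walk through the turn, keeping your eye on which arm stands beside the oxygen. C6 and C4 of compound P trade places: C6 is on the side of O2 in the first minimum, C4 in the second minimum. At the transition state C6 and C4 of compound P straddle the carbonyl plane and lean toward O2. The torsion angle O2-C3-N5-C6 of compound P reads 64° in the transition state, against about 5° in the first minimum and about 125° in the second minimum. At the saddle point the dihedral angle O2-C3-N5-C4 of compound P comes to -60°; it is about -135° in the first minimum and about -10° in the second minimum. C3-N5 of compound P goes from 1.40 Å in the first minimum to 1.44 Å at the transition state and to 1.41 Å in the second minimum. The sum of the three bond angles at N5 of compound P reads about 330° in the transition state, against 348° in the first minimum and 344° in the second minimum. In the first minimum C3-N1 of compound P is 1.38 Å, at the saddle point 1.36 Å, in the second minimum 1.37 Å. At the saddle point the tilt about N1-C3, counted from flat, of compound P comes to about 5°; it is about 40° in the first minimum and about 35° in the second minimum. The group joined through N1-C3 of compound P turns as well. The ethyl arms make the same kind of walk. The side of O10 of compound Q is held by C8 in the first minimum and by C11 in the second minimum. At the transition state C8 and C11 of compound Q straddle the carbonyl plane and lean toward O10. The torsion O10-C9-N12-C8 of compound Q is about 10° in the first minimum, 65° at the transition state and about 160° in the second minimum. At the transition state the torsion angle O10-C9-N12-C11 of compound Q comes to -69°; it is about -165° in the first minimum and about -5° in the second minimum. In the first minimum C9-N12 of compound Q is 1.35 Å, at the transition state 1.41 Å, in the second minimum 1.35 Å. In the first minimum the total of the bond angles around N12 of compound Q is 360°, at the transition state about 340°, in the second minimum 357°. C9-O10 of compound Q reads 1.21 Å at the transition state, against 1.22 Å in the first minimum and 1.22 Å in the second minimum. At the saddle point C9-N13 of compound Q comes to 1.39 Å; it is 1.42 Å in the first minimum and 1.42 Å in the second minimum. The group joined through C9-N13 of compound Q turns as well. Barriers count from the first minimum, in gas-phase electronic energy. The calculation yields a barrier of 4.5 kcal/mol for compound P and a 15.2 kcal/mol barrier for compound Q. A single starting conformer stands behind each barrier. Counted from the start, the final form of compound P is 1.2 kcal/mol higher. The end of compound Q lies 3.0 kcal/mol above the start. OrbMol v2 imitates ωB97M-V with def2-TZVPD. The same profiles also hold 3.3 kcal/mol for the reverse step of compound P and a barrier of 12.2 kcal/mol for the way back of compound Q. Each molecule has one located saddle point here, and others may exist. Here, then, is the answer to your question. Compound Q has the higher barrier, 10.7 kcal/mol above that of compound P.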